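Question: for the step `CC(=O)O[C:7]([CH-:9][N+:2]#[C:8]C)=[C:1](C)[CH3:10]>>CC(=O)O/[C:7](=[CH:9]/[N:2]=[CH:8]/C)[C:1](C)=[CH2:10]`, follow the hydrogen H10 along the path, and state where the transition state lies and how high the barrier is.

Begin with the structures. C10 is a methyl group on C1, and it holds H10, the hydrogen that moves. C1 carries a second methyl group and is drawn with a double bond to C7. C7 carries the acetoxy group and a single bond to C9. C9 carries one hydrogen and the negative formal charge. Its neighbour N2 carries the positive formal charge and a triple bond to C8, and C8 also carries a methyl group. The reacting atoms thus form a chain from C10 through C1, C7, C9 and N2 to C8, and H10 passes from one end of that chain to the other.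

Comparing the two sides of the drawing, H10-C8 forms and H10-C10 breaks. C10-C1 rises to a double bond, C7-C9 rises to a double bond, and C1-C7 drops to a single bond. The triple bond at N2 is drawn as a double bond on the right, and neither formal charge remains there.

As drawn, from left to right, this step is a [1,6] shift of hydrogen from a methyl group, cis to the dipole on the far carbon of the vinyl group, to the nitrile carbon of a C-vinyl nitrile ylide, giving a 2-azatriene.

That leaves the path itself, to be followed from the reactant end with H10 in view. Energies are given in electronic energy at B3LYP-D3(BJ)/def2-SVP in the gas phase and a barrier is counted from the minimum at the reactant end of the path, unless something else is named. The bond orders are of Wiberg's kind, in the IAO basis and the charges are IAO charges.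

The atoms to read along the path are H10, C10 and C8. 4% of the way along the stretch of the path in which the bonds change, the electronic energy at B3LYP-D3(BJ)/def2-SVP in the gas phase lies 4.5 kcal/mol above the minimum at the reactant end of the path; H10-C8 measures 2.09 Å (bond order 0.05), H10-C10 measures 1.12 Å (0.89).

Where does the transition state lie? The transition state lies at 58% of the stretch of the path in which the bonds change.

How far have the two bonds to H10 changed at that point? The two forming and breaking bonds have made 41% of their change in bond order at the transition state, on average: by that measure (under 40% early, over 60% late) it is central; where it lies on the way, in per cent of the stretch, is another measure.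

How high does the transition state stand? The calculation gives the step a barrier that comes to 10.3 kcal/mol in electronic energy above the minimum at the reactant end of the path at B3LYP-D3(BJ)/def2-SVP in the gas phase. Beside it stands a barrier that comes to 13.8 kcal/mol in electronic energy above the minimum at the reactant end of the path at ωB97M-V/def2-TZVP//B3LYP-D3(BJ)/def2-SVP in the gas phase. Along the path the bonds change in one stage.

Past the transition state, the atoms to read are again H10, C10 and C8. 96% of the way along the stretch of the path in which the bonds change, the electronic energy at B3LYP-D3(BJ)/def2-SVP in the gas phase lies 5.0 kcal/mol below the minimum at the reactant end of the path; H10-C8 measures 1.10 Å (bond order 0.86), H10-C10 measures 1.97 Å (0.05). The path goes on beyond the point at 96% of that stretch: the energy there is still 12.6 kcal/mol above the minimum at the product end of the path. The step as a whole comes with a reaction energy that comes to -17.6 kcal/mol in electronic energy between the minima at the two ends of the path at B3LYP-D3(BJ)/def2-SVP in the gas phase.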